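Which bonds have to be made and broken in `C[C:2]1=[C:7](c2cccnc2)[O:1][C:8](=[O:10])[C:3]1=[O:5]>>C[C:2]([C:7](c1cccnc1)=[O:1])=[C:3]=[O:5].[C-:8]#[O+:10]`, and what is each molecule on the two sides? As drawn, from left to right, this step is a loss of carbon monoxide from a furan-2,3-dione to an alpha-oxoketene. Two bonds have to break, O1-C8 and C8-C3, and none has to be made between atoms that are unbonded in the reactant. The reactant `C[C:2]1=[C:7](c2cccnc2)[O:1][C:8](=[O:10])[C:3]1=[O:5]` is a neutral five-membered ring. Both broken bonds end at C8, the carbonyl carbon that bears O10, so this atom is cut out of the ring along with its oxygen. C8 and O10 make up carbon monoxide, `[C-:8]#[O+:10]`, in which C8-O10 is drawn as a triple bond, with a formal minus charge on C8 and a formal plus charge on O10; in the reactant the same bond is drawn double. The other product, the alpha-oxoketene `C[C:2](=[C:3]=[O:5])[C:7](=[O:1])c1cccnc1`, is an open chain. In it O1-C7 rises to a double bond, which makes O1 a ketone oxygen. C2-C7 drops to a single bond. C3-C2 rises to a double bond, and C3 is the central carbon of the ketene, double-bonded to C2 and to O5. At the reacting atoms, C7 carries a pyridine ring and C2 a methyl group. Geometries, harmonic frequencies and energies are all computed at B3LYP-D3(BJ)/def2-SVP in the gas phase; a reaction energy here is the product side's energy less the reactant side's, taken between the separate, relaxed molecules of the two sides; throughout this class one molecule becomes two; 298.15 K, every species an ideal gas at 1 atm. This step's reaction energy is 24.7 kcal/mol in electronic energy and 9.4 kcal/mol in free energy: a correction of -15.3 kcal/mol. The entropy term alone comes to -12.7 kcal/mol: two molecules move and turn freely where one did, and what was vibration is now free motion; zero-point energy and thermal enthalpy make up the other -2.6 kcal/mol of the correction. Across all classes, over 8,144 computed steps in which one molecule becomes two (none larger than 24 non-hydrogen atoms), around a median of -15.1 kcal/mol, four in five of the corrections lie from -17.1 kcal/mol to -13.3 kcal/mol; a step of an unknown class can go by this: take 15.1 kcal/mol off its electronic reaction energy, give or take 2.0 kcal/mol. That margin comes from the steps counted, most of which lose a small molecule, and does not hold for every class: many steps that split a molecule take off about 18 kcal/mol. -15.7 kcal/mol is the median correction of 350 counted steps of this one class; four in five of them lie from -16.2 kcal/mol to -14.9 kcal/mol; the step told here stands inside that range. The finer rule puts the reaction energy in free energy of a further step of the class at its electronic reaction energy less 15.7 kcal/mol, margin 0.8 kcal/mol (how far that range reaches from its median); neither margin says how accurate a reaction energy is at this level: each measures the spread of the correction. Worked on this step, the rule by the count of molecules gives 9.6 kcal/mol; computed: 9.4 kcal/mol; 0.2 kcal/mol apart, inside the count's margin of 2.0 kcal/mol. The class's rule yields 24.7 kcal/mol less 15.7 kcal/mol, that is 9.0 kcal/mol, and leaves 0.4 kcal/mol to the computed 9.4 kcal/mol: inside the class's margin of 0.8 kcal/mol; here the coarser rule comes nearer. B3LYP-D3(BJ)/def2-SVP puts this step's electronic reaction energy too high: on the same geometries ωB97M-V/def2-TZVP gives +16.3 kcal/mol.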